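Here are the bonds to sort out in `[BH3-:4][NH3+:6].Fc1c(F)c(F)c(C[CH:8]=[O:1])c(F)c1F>>[BH2:4][NH2:6].Fc1c(F)c(F)c(C[CH2:8][OH:1])c(F)c1F`: H6-O1 and H4-C8 have to be made, H6-N6 and B4-H4 have to be broken. The step drawn here, read from left to right, is a transfer of two hydrogens from an amine borane to a carbonyl group. Take the left side the way a synthetic chemist reads a scheme, one molecule at a time. The hydrogen source is the amine borane `[BH3-:4][NH3+:6]`: one boron and one nitrogen joined by a single bond, with three hydrogens on each of them. As drawn, B4 bears a formal negative charge and N6 a formal positive charge. H4 is one of the three hydrogens on B4, and H6 is one of the three on N6. The other partner is `[O:1]=[CH:8]Cc1c(F)c(F)c(F)c(F)c1F`, an aldehyde. Its carbonyl carbon C8 carries a double bond to O1, one hydrogen of its own and a methylene group. That methylene group links C8 to a benzene ring. The ring is six-membered and carries five fluorines, so every ring position other than the one holding the methylene group has a fluorine on it. No fluorine stands on C8 or on the methylene group, and O1 carries nothing beyond its bond to C8.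

Now follow the two hydrogens across the arrow. H4 moves from B4 to C8, and H6 moves from N6 to O1. The two atoms that take up hydrogen are the two ends of one carbonyl group, and the two atoms that give it up are the two ends of one boron-nitrogen bond. C8-O1 drops to a single bond. The organic product is the alcohol `[OH:1][CH2:8]Cc1c(F)c(F)c(F)c(F)c1F`: C8 now holds the former H4, its original hydrogen, the methylene group and O1, and O1 holds the former H6. The methylene group and the fluorinated ring stand on the right side just as they stand on the left. The boron partner comes out as `[BH2:4][NH2:6]`, with B4 and N6 still joined, two hydrogens on each, and no formal charges drawn.

How far a bond has come means the share that it has made of its change in Wiberg bond order between the path's two ends; energies are electronic, at B3LYP-D3(BJ)/def2-SVP, in the gas phase, counted from the complex of the two partners. The barrier comes to 9.7 kcal/mol, the reaction energy to -20.1 kcal/mol. The saddle point has H6-O1 at 1.38 Å (bond order 0.27), H4-C8 at 1.42 Å (bond order 0.40), H6-N6 at 1.14 Å (bond order 0.62) and B4-H4 at 1.36 Å (bond order 0.54). On the mean the four forming and breaking bonds have come 35% of their way at the saddle point; the 97 steps of its class computed alike show a median of 38%, eight of ten between 35% and 41%: this step lies at the lower edge of that span, within a point of its end. Up to a reaction energy of -15.3 kcal/mol, their median, these steps make up the more downhill half, with saddle points at a median of 38%; the other half at 39%: within a point of each other: in this class the two halves do not part; this step is of the more downhill half. Three classes computed alike, in the order of their median reaction energies, each with that median and with the median of how far the bonds have come at its saddle points: 67 steps of the kind a diimide reduction of an alkyne: -89.5 kcal/mol, 15%; this step's own class, 97 steps: -15.3 kcal/mol, 38%; 128 steps of the kind a loss of dihydrogen from a five-membered ring (a 1,4-elimination across the ring): +10.1 kcal/mol, 47%. On a next step of this step's class allow for 3 points to either side of the class's median: eight of ten or more of its steps lie within that.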